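`CO[C:3]1=[CH:4][CH:7]=[CH:2][C@@H:1]1[SiH3:6]>>CO[C:3]1([SiH3:6])[CH:4]=[CH:7][CH:2]=[CH:1]1`

`Brc1ccc([C:3]2=[CH:4][CH:7]=[CH:2][C@@H:1]2[SiH3:6])cc1>>Brc1ccc([C:3]2([SiH3:6])[CH:1]=[CH:2][CH:7]=[CH:4]2)cc1`

Read from left to right, both reactions drawn here are of one class: each is a [1,5]-sigmatropic shift of a silyl group around a cyclopentadiene ring.

Same in both: a five-membered carbon ring and a silyl group that changes its ring carbon. Ring order for later reference: C1, C2, C7, C4, C3, then back to C1. In the methoxy member and the 4-bromophenyl member alike, the reactant has the silyl group, through Si6, on C1, the one saturated ring carbon, which also carries a hydrogen. C1 is bonded to C2 and C3. The drawn double bonds are C3-C4 and C7-C2. Both reactions have the same bond changes: Si6-C3 forms and Si6-C1 breaks. In the ring, C1-C2 rises to a double bond, C4-C7 rises to a double bond, C3-C4 drops to a single bond, and C7-C2 drops to a single bond. The one changed group stands on C3: a methoxy group, bound through its oxygen, in the methoxy member; a 4-bromophenyl group, bound through a ring carbon, in the 4-bromophenyl member. So the varied group sits directly on a reacting atom, the carbon that gains the silyl group, and next to C1, the carbon that loses it. Each product is a cyclopentadiene whose saturated ring carbon, C3, bears both the silyl group and the varied group, while C1 keeps its one hydrogen.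

Which barrier is the lower is said only for gaps over 1.0 kcal/mol; the energies in both media rest on the geometries optimised in the gas phase; both members' barriers are counted from the reactant at its lowest located minimum; the kind of energy and the level stay the same throughout: electronic energy, at B3LYP-D3(BJ)/def2-SVP.

In the gas phase the barrier is 20.9 kcal/mol for the methoxy member and 17.2 kcal/mol for the 4-bromophenyl member, a gap of 3.7 kcal/mol with the 4-bromophenyl member as the lower.

The methoxy member's barrier stands at 20.9 kcal/mol and the 4-bromophenyl member's at 17.3 kcal/mol in a conductor-like polarizable continuum model of acetonitrile: the 4-bromophenyl member has the lower barrier, by 3.6 kcal/mol.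

The change from the gas phase to the conductor-like model of acetonitrile moves the methoxy member's barrier by 0.0 kcal/mol and the 4-bromophenyl member's by +0.1 kcal/mol; the 4-bromophenyl member's barrier less the methoxy member's makes a gap of -3.7 kcal/mol before the change and of -3.6 kcal/mol after, a move of 0.1 kcal/mol.

Taking the counted pairs of the class together, 132 pairs of 107 reactions, a barrier's move has a median size of 0.1 kcal/mol, a gap's move one of 0.2 kcal/mol, and eight of ten gaps move by no more than 0.5 kcal/mol; the order that is called in the gas phase, in 98 pairs, stands in the conductor-like model of acetonitrile in 95, is turned round in none and is too close to call in 3; this pair is one of those counted.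

When a further pair of the class is taken up, carry the gap over from the gas phase to the conductor-like model of acetonitrile unchanged and allow 0.5 kcal/mol, which covers eight cases of ten; the barriers themselves move no further in this class: 0.1 kcal/mol in the median against 0.2 kcal/mol; these numbers are on the change of medium alone, not on how true the continuum model is.

Here the gap moves by 0.1 kcal/mol, which is within the allowance of 0.5 kcal/mol; and the order stands: the lower barrier is the 4-bromophenyl member's in the gas phase and in the conductor-like model of acetonitrile.

How often such an estimate holds was counted on some computed cases of the class; for further cases it may hold less often.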